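The bonds that have to be made and broken stand in the labels of `C[C:4]1(C)[C:8](=O)[CH:5]=[C:9]1c1ccccn1>>C[C:4](C)=[C:9](c1ccccn1)[CH:5]=[C:8]=O`: C8-C4 breaks, and no new bond forms between atoms that were apart. In the four-membered ring of the reactant, C8 carries the carbonyl oxygen, C4 carries the two methyl groups, C9 carries the pyridine ring, and C5 carries a hydrogen. Reading the two drawings side by side, C8-C5 rises to a double bond, C9-C4 rises to a double bond, and C5-C9 drops to a single bond. The step drawn here, read from left to right, is an electrocyclic ring opening of a cyclobutenone to a vinylketene.

A sceptic wants to know what stands behind a barrier for this step before quoting it. Which structures were used? The saddle point and the minima on both sides were optimised at B3LYP-D3(BJ)/def2-SVP, in the gas phase, and every other level named here is a single point on those geometries. And from where is a barrier counted? Barriers are counted from the reactant at its lowest located minimum; unless something else is named they are given in electronic energy, in the gas phase, at B3LYP-D3(BJ)/def2-SVP. Each number in this text carries its level, and a sceptic reads that part of it as well. What has to be known next is how far the barrier stands from its reference value when the energy of these same structures is taken at another level, and in which direction.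

Take B3LYP/6-31G(d) to begin with: what does it do to the barrier? With B3LYP-D3(BJ)/def2-SVP as the reference, B3LYP/6-31G(d)//B3LYP-D3(BJ)/def2-SVP moves the barrier, counted from the reactant at its lowest located minimum, by no more than 0.4 kcal/mol, which counts as about the same, in electronic energy in the gas phase. The same question goes to B3LYP-D3(BJ)/def2-TZVP. With B3LYP-D3(BJ)/def2-SVP as the reference, B3LYP-D3(BJ)/def2-TZVP//B3LYP-D3(BJ)/def2-SVP gives a barrier, counted from the reactant at its lowest located minimum, that is 1.5 kcal/mol lower, in electronic energy in the gas phase. The next three levels carry another name, beginning with ωB97X-D/6-311+G(d,p). With B3LYP-D3(BJ)/def2-SVP as the reference, ωB97X-D/6-311+G(d,p)//B3LYP-D3(BJ)/def2-SVP gives a barrier, counted from the reactant at its lowest located minimum, that is 4.5 kcal/mol higher, in electronic energy in the gas phase. What of ωB97X-D/def2-SVP? With B3LYP-D3(BJ)/def2-SVP as the reference, ωB97X-D/def2-SVP//B3LYP-D3(BJ)/def2-SVP gives a barrier, counted from the reactant at its lowest located minimum, that is 5.5 kcal/mol higher, in electronic energy in the gas phase. And what of ωB97X-D/def2-TZVP? With B3LYP-D3(BJ)/def2-SVP as the reference, ωB97X-D/def2-TZVP//B3LYP-D3(BJ)/def2-SVP gives a barrier, counted from the reactant at its lowest located minimum, that is 3.9 kcal/mol higher, in electronic energy in the gas phase.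

Those are differences, and a paper quotes a barrier as a plain value. What is the barrier itself at each of these levels? Level after level on the same structures (the saddle point and the minima on both sides, from B3LYP-D3(BJ)/def2-SVP), the barrier in electronic energy above the reactant at its lowest located minimum in the gas phase reads 28.9 kcal/mol at B3LYP-D3(BJ)/def2-SVP, 29.3 kcal/mol at B3LYP/6-31G(d), 27.4 kcal/mol at B3LYP-D3(BJ)/def2-TZVP, 33.4 kcal/mol at ωB97X-D/6-311+G(d,p), 34.4 kcal/mol at ωB97X-D/def2-SVP and 32.8 kcal/mol at ωB97X-D/def2-TZVP.

One more thing has to be known: how does the product `CC(C)=C(C=C=O)c1ccccn1` stand against the reactant `CC1(C)C(=O)C=C1c1ccccn1`, and how far does that number differ from level to level? The calculation places a 2.7 kcal/mol reaction energy at B3LYP-D3(BJ)/def2-SVP in the gas phase, in electronic energy, between the reactant and the product, each at its lowest located minimum at the geometry's own level. Going through the other levels in the same order, the first entry is a 4.2 kcal/mol reaction energy at B3LYP/6-31G(d)//B3LYP-D3(BJ)/def2-SVP in the gas phase, in electronic energy, between the reactant and the product, each at its lowest located minimum. Next comes a 0.6 kcal/mol reaction energy at B3LYP-D3(BJ)/def2-TZVP//B3LYP-D3(BJ)/def2-SVP in the gas phase, in electronic energy, between the reactant and the product, each at its lowest located minimum. The other name opens with a 6.2 kcal/mol reaction energy at ωB97X-D/6-311+G(d,p)//B3LYP-D3(BJ)/def2-SVP in the gas phase, in electronic energy, between the reactant and the product, each at its lowest located minimum. Then there is a 7.4 kcal/mol reaction energy at ωB97X-D/def2-SVP//B3LYP-D3(BJ)/def2-SVP in the gas phase, in electronic energy, between the reactant and the product, each at its lowest located minimum. The same two minima, finally, carry a 5.1 kcal/mol reaction energy at ωB97X-D/def2-TZVP//B3LYP-D3(BJ)/def2-SVP in the gas phase, in electronic energy, between the reactant and the product, each at its lowest located minimum.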